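`CC(=O)C[C:3](=O)[CH2:1][CH3:5]`

Notes to self, straight off the drawing: the reacting carbon C3 is a carbonyl carbon, and it carries an ethyl group, with C1 as the methylene end and C5 as the methyl end. The other substituent on C3 is a methylene carbon, which leads on to an acetyl group. The step as drawn: `CC(=O)C[C:3](=O)[CH2:1][CH3:5]>>CC(=O)C[CH:3]=O.[CH2:5]=[CH2:1]`. This step is classed by the bonds that change in it: a carbon-hydrogen bond forms, a carbon-carbon bond breaks, a carbon-hydrogen bond breaks and a carbon-carbon single bond becomes a double bond; the other members are steps that start from one molecule, taken from two public data sets and computed anew, that share this pattern. In the steps of one class the same bonds change and the same ones share an atom; the members have at most 10 non-hydrogen atoms. The reactant is a single molecule, a diketone whose two carbonyl groups are linked through one methylene carbon. C1 is bonded to C3 and C5 and has two hydrogens of its own. C5 is a methyl carbon, and H5 is one of its three hydrogens, three bonds away from C3 along the chain through C1 and C5. Four bonds are involved, all among these four atoms. C5-H5 breaks and C3-H5 forms, C1-C3 breaks, and C1-C5 rises to a double bond. At the saddle point, C1, C3, C5 and H5 form a ring of four atoms. One molecule gives two: C3 now bears the former H5 as an aldehyde carbon, and C1 and C5 leave as ethene. Both barriers count from the minimum at the reactant end of the path, at B3LYP-D3(BJ)/def2-SVP in the gas phase, with geometries and harmonic frequencies of that level; in this class one molecule passes through the saddle point. No vibration is ever at rest; what all of them keep at absolute zero is the zero-point energy, and its change enters the barrier. In electronic energy the barrier is 87.2 kcal/mol, with zero-point energy 84.0 kcal/mol: this step's correction comes to -3.2 kcal/mol. Among 270 steps of this class the correction runs from -5.7 kcal/mol to -2.9 kcal/mol in four cases of five, with -3.7 kcal/mol as its median; the step told here lies inside that range. With 3.7 kcal/mol taken off, the electronic barrier met the barrier with zero-point energy within 2.0 kcal/mol in at least four of five counted steps; the same serves for a further step of the class. 87.2 kcal/mol less 3.7 kcal/mol leaves 83.5 kcal/mol; computed: 84.0 kcal/mol; the gap, 0.5 kcal/mol, lies inside the margin.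

How often such an estimate holds was counted on some computed cases of the class; for further cases it may hold less often.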